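`C[C:4]1=[C:7](C=O)[CH2:5][S:2](=O)(=O)[CH2:9]1>>C[C:4]([C:7](C=O)=[CH2:5])=[CH2:9].O=[S:2]=O`

`C[C:4]1=[C:7](F)[CH2:5][S:2](=O)(=O)[CH2:9]1>>C[C:4]([C:7](F)=[CH2:5])=[CH2:9].O=[S:2]=O`

The pair shown is made of two reactions of a single class: from left to right as drawn, a cheletropic loss of sulfur dioxide from a 3-sulfolene to a diene each time.

The formyl member and the fluoro member share one ring and the same bond changes. On the left-hand side of each stands a five-membered ring of S2, C5, C7, C4 and C9, with two oxygens on sulfur, C5 and C9 as methylene carbons bound to sulfur, a double bond C7-C4, and a methyl group on C4. On the right-hand side of each stand two separate molecules: sulfur dioxide and an open-chain diene, its four carbons in the row C5, C7, C4, C9. C5-S2 breaks and C9-S2 breaks. C5-C7 rises to a double bond, C4-C9 rises to a double bond, and C7-C4 drops to a single bond.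

The one group that is changed is the one on C7: the formyl member has a formyl group there, bound through its carbon, and the fluoro member has a fluorine atom. The group stands on C7 on both sides. C7 is an atom whose bonds change, as an end of C5-C7 and of C7-C4. It has no bond to sulfur, but its neighbour C5 has one on the left-hand side. On the right-hand side the group sits on an inner carbon of the diene, next to the methylene end C5.

Right-hand side less left-hand side, taken between the separate, relaxed molecules of the two sides: that is either member's reaction energy; the same structures, those optimised at B3LYP-D3(BJ)/def2-SVP, are used at both levels; a difference of 1.0 kcal/mol or less is too close to call; above that, the lower reaction energy is the more negative or less positive one; only the level changes; the reaction energies stay electronic and in the gas phase.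

The formyl member's reaction energy at M06-2X/def2-TZVP amounts to 19.0 kcal/mol, the fluoro member's to 14.3 kcal/mol; the difference comes to 4.7 kcal/mol, and the lower value belongs to the fluoro member.

The formyl member has a reaction energy of 19.7 kcal/mol at ωB97M-V/def2-TZVP, the fluoro member one of 15.1 kcal/mol; the two differ by 4.6 kcal/mol, with the fluoro member the lower.

Run the fluoro member's reaction forwards and the formyl member's backwards, on paper: the energy of that exchange is the fluoro member's reaction energy less the formyl member's.

The formyl member's reaction energy shifts by +0.7 kcal/mol between M06-2X/def2-TZVP and ωB97M-V/def2-TZVP; the fluoro member's shifts by +0.8 kcal/mol; with its sign, the difference is -4.7 kcal/mol before and -4.6 kcal/mol after the change, 0.1 kcal/mol apart.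

The count for this class covers 397 pairs built from 293 reactions: one reaction energy shifts by 0.9 kcal/mol and a pair's difference by 0.2 kcal/mol (median sizes); in eight pairs out of ten the difference changes by 0.5 kcal/mol at most; a lower member is named at M06-2X/def2-TZVP in 300 pairs; at ωB97M-V/def2-TZVP that member stays lower in 285, gives way in none, and the call is too close in 15; this pair is part of that count.

Given a further pair from this class, carry the difference at M06-2X/def2-TZVP over unchanged; eight times out of ten the difference at ωB97M-V/def2-TZVP lies within 0.5 kcal/mol of that; of the 300 ranked pairs the ranking survives in 285; for a single reaction energy the median shift is 0.9 kcal/mol, two times the difference's 0.2 kcal/mol or more; the counts compare one setting with the other and give no verdict on either level.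

This pair: a change of 0.1 kcal/mol in the difference, within the 0.5 kcal/mol that covers eight pairs in ten; the ranking is the same both times: the fluoro member lies lower at M06-2X/def2-TZVP and at ωB97M-V/def2-TZVP.

How often such an estimate holds was counted on some computed cases of the class; for further cases it may hold less often.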